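We have `C[C:4](=[CH2:3])[CH-:8][N+:7](c1ccncc1)=[CH2:6]>>C[C:4]1=[CH:8][N:7](c2ccncc2)[CH2:6][CH2:3]1` on the board, and we begin by reading the groups off it. C4 carries a methyl group and is joined by a double bond to C3, a methylene end. C8 carries the formal negative charge and stands between C4 and N7. N7 carries the formal positive charge, the pyridine ring and a double bond to C6, the other methylene end. As drawn, from left to right, this step is a 1,5-electrocyclisation of a C-vinyl azomethine ylide.

The new bond is C6-C3, and it closes a ring through C4, C8 and N7. In the same step, N7-C6 drops to a single bond, C4-C3 drops to a single bond, and C8-C4 rises to a double bond. For what comes next, by bond order is meant the Wiberg bond order in the IAO basis, by charge the IAO charge, at B3LYP-D3(BJ)/def2-SVP.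

How long is the new bond at the saddle point, and how far has it come? In the calculation, the saddle point has C6-C3 measuring 2.54 Å at the transition state, and the closed ring has C6-C3 measuring 1.55 Å at the product end of the path. In terms of progress, C6-C3 stands at 29% of its change in bond order at the transition state. Elsewhere in the forming ring, the saddle point shows C8-C4 with a bond order of 1.45, C4-C3 with a bond order of 1.45 and N7-C6 with a bond order of 1.27.

Where does that place it between reactant and product? The saddle point is early, and the path has a single stage.

What happens to the charge on the two methylene ends? The reactant has -0.34 e on C6 at the reactant end of the path and -0.36 e on C3. The saddle point has -0.28 e on C6 at the transition state and -0.35 e on C3.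

Now, how high is the climb? Unless something else is named, an energy here is a free energy (low modes after Grimme, 1 atm) at ωB97M-V/def2-TZVP on geometries from B3LYP-D3(BJ)/def2-SVP in the gas phase and a barrier is counted from the reactant at its lowest located minimum. The calculation gives a barrier that comes to 8.2 kcal/mol above the reactant at its lowest located minimum, in free energy (low modes after Grimme, 1 atm) at ωB97M-V/def2-TZVP//B3LYP-D3(BJ)/def2-SVP in the gas phase.

And where does the step end? It ends with a -51.2 kcal/mol reaction energy between the reactant and the product, each at its lowest located minimum, in free energy (low modes after Grimme, 1 atm) at ωB97M-V/def2-TZVP//B3LYP-D3(BJ)/def2-SVP in the gas phase.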